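`[H]/N=C(/C)[N@@H+:7]([O-:8])[CH2:5]O`

C5-O8 has to be made and C5-N7 has to be broken in `[H]/N=C(/C)[N@@H+:7]([O-:8])[CH2:5]O>>[H]/N=C(/C)[NH:7][O:8][CH2:5]O`. A carbon-oxygen bond forms and a carbon-nitrogen bond breaks: this pattern the step shares with the other members of its class, steps that start from one molecule, all from a public data set, all recomputed at one level. The class takes in which changing bonds share an atom and leaves out all else in a structure; in size the members go up to 10 non-hydrogen atoms.

The reactant is one open-chain molecule of seven non-hydrogen atoms, with formal charges of opposite sign on two neighbouring atoms. N7 bears the formal positive charge and four different substituents: a hydrogen, O8, C5, and a carbon that carries a methyl group and a double bond to a nitrogen with one hydrogen. O8 is bonded to N7 alone and bears the formal negative charge. C5 is a methylene carbon with a hydroxyl group, and N7 is its one link to the rest of the molecule. C5 and O8 are both attached to N7 and share no bond with each other, which makes N7 the middle atom of the three reacting atoms. In the product, the new C5-O8 bond makes O8 the link between N7 and C5, and no formal charge remains. N7 now bears three substituents: its hydrogen, O8 and the carbon of the double bond. C5 bears O8 and the hydroxyl group.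

B3LYP-D3(BJ)/def2-SVP, gas phase, for energies, geometries and harmonic frequencies alike; in this class one molecule passes through the saddle point, and both barriers count from the minimum at the reactant end of the path. Vibrations keep half a quantum each even at absolute zero: the zero-point energy; its change on the way to the saddle point goes into the barrier. This step's barrier goes from 49.3 kcal/mol in electronic energy to 46.8 kcal/mol with zero-point energy: by -2.5 kcal/mol. 137 of this class's steps give a median correction of -2.1 kcal/mol; their middle four fifths span -2.7 kcal/mol to -0.9 kcal/mol; the step told here lies inside that range. With only the electronic barrier of a further step in hand: take off 2.1 kcal/mol, keep 1.2 kcal/mol as margin; at least four of five counted steps lay inside. 49.3 kcal/mol less 2.1 kcal/mol leaves 47.2 kcal/mol; computed: 46.8 kcal/mol; the gap, 0.4 kcal/mol, lies inside the margin.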